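`C[CH2:9][OH:5].FC(F)(F)[C:7](c1ccccc1Cl)=[O:2]>>C[CH:9]=[O:5].FC(F)(F)[C@H:7](c1ccccc1Cl)[OH:2]`

`C[CH2:9][OH:5].FC(F)(F)[C:7](C1OCCO1)=[O:2]>>C[CH:9]=[O:5].FC(F)(F)[C@H:7](C1OCCO1)[OH:2]`

Each of the two reactions drawn here, read from left to right, is an uncatalysed transfer of two hydrogens from an alcohol to a carbonyl group.

In the 2-chlorophenyl member and the 1,3-dioxolan-2-yl member alike, the alcohol is ethanol and the carbonyl partner is a trifluoromethyl ketone. In ethanol, C9 carries a methyl group, the hydroxyl oxygen O5 and the hydrogen H9, and O5 carries the hydrogen H5. In the ketone, C7 is double-bonded to O2 and carries the trifluoromethyl group. Two bonds form, H9-C7 and H5-O2, and two break, H9-C9 and O5-H5. C9-O5 rises to a double bond, and C7-O2 drops to a single bond. The one group that is changed is the second substituent on C7, an atom that gains a bond. In the 2-chlorophenyl member this group is a benzene ring joined to C7 through one ring carbon, with chlorine on the neighbouring ring carbon. In the 1,3-dioxolan-2-yl member it is a five-membered ring of three carbons and two oxygens, joined to C7 through the carbon that lies between the two ring oxygens. Neither group contains a reacting atom. Ethanol gives acetaldehyde in both reactions, with C9 as its carbonyl carbon. The ketone gives a secondary alcohol, in which C7 bears the former H9, the hydroxyl group made up of O2 and the former H5, the trifluoromethyl group and the changed group.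

Electronic energy and the level B3LYP-D3(BJ)/def2-SVP apply to every barrier here; no structure is optimised anew in the solvent model: the geometries are the gas-phase ones; either member's barrier starts from the separated molecules; a gap is called only where it is larger than 1.0 kcal/mol.

In the gas phase the barrier is 12.6 kcal/mol for the 2-chlorophenyl member and 10.0 kcal/mol for the 1,3-dioxolan-2-yl member; the gap is 2.6 kcal/mol, and the lower barrier is the 1,3-dioxolan-2-yl member's.

In a conductor-like polarizable continuum model of acetonitrile the calculation gives 15.3 kcal/mol for the 2-chlorophenyl member and 12.3 kcal/mol for the 1,3-dioxolan-2-yl member; the 1,3-dioxolan-2-yl member's is the lower by 3.0 kcal/mol.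

From the gas phase to the conductor-like model of acetonitrile the 2-chlorophenyl member's barrier moves by +2.7 kcal/mol and the 1,3-dioxolan-2-yl member's by +2.3 kcal/mol; taken as the 1,3-dioxolan-2-yl member's barrier less the 2-chlorophenyl member's, the gap is -2.6 kcal/mol in the gas phase and -3.0 kcal/mol in the conductor-like model of acetonitrile, a move of 0.4 kcal/mol.

Taking the counted pairs of the class together, 271 pairs of 267 reactions, the median size of a barrier's move is 2.4 kcal/mol, that of a gap's move 0.4 kcal/mol; 0.9 kcal/mol or less is the move of eight gaps in ten; of the 163 pairs with a called gap in the gas phase the order is the same in the conductor-like model of acetonitrile for 133, the other way round for none and too close to call for 30; this pair is one of those counted.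

Turning to a further pair of the class, take the gap in the gas phase as the estimate of the gap in the conductor-like model of acetonitrile, usually to within 0.9 kcal/mol; a barrier by itself moves by 2.4 kcal/mol in the median, at least twice as far as a gap (0.4 kcal/mol); none of these numbers says how accurate the continuum model is.

The gap of this pair moves by 0.4 kcal/mol, which lies within the 0.9 kcal/mol that covers eight cases of ten; the pair's order holds: the 1,3-dioxolan-2-yl member has the lower barrier in the gas phase and in the conductor-like model of acetonitrile.

How often such an estimate holds was counted on some computed cases of the class; for further cases it may hold less often.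

The gas-phase barriers are better taken from ωB97M-V/def2-TZVP, which on the same geometries gives 22.3 kcal/mol for the 2-chlorophenyl member and 20.1 kcal/mol for the 1,3-dioxolan-2-yl member.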